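`C/[CH:1]=[CH:4]/OC(F)(F)F.N#Cc1cccc([C:3](=[O:10])[O:9][OH:7])c1>>C[C@H:1]1[C@H:4](OC(F)(F)F)[O:7]1.N#Cc1cccc([C:3]([OH:10])=[O:9])c1`

`C/[CH:1]=[CH:4]/Cl.N#Cc1cccc([C:3](=[O:10])[O:9][OH:7])c1>>C[C@@H:1]1[C@@H:4](Cl)[O:7]1.N#Cc1cccc([C:3]([OH:10])=[O:9])c1`

The pair shown is made of two reactions of a single class: from left to right as drawn, an epoxidation of an alkene by a peracid (the Prilezhaev reaction) each time.

One group is exchanged between the two reactions: the trifluoromethoxy member has a trifluoromethoxy group where the chloro member has a chlorine atom. On the left-hand side of each reaction stand an alkene and a peracid. In the alkene, C1 and C4 are joined by a double bond; C1 bears a methyl group and C4 bears the exchanged group. The peracid is an aromatic ring with a cyano group and, in the meta position to it, the peracid function: C3 carries O10 as a carbonyl oxygen and is singly bonded to O9, O9 is joined to O7, and O7 carries H7. On the right-hand side stand an epoxide and a carboxylic acid. The epoxide is a three-membered ring with one oxygen atom. Its ring atoms are C1, C4 and O7. The bonds C1-O7, C4-O7 and H7-O10 are new on the right-hand side, and O7-H7 and O7-O9 are gone. C1-C4 drops to a single bond, C3-O10 drops to a single bond, and O9-C3 rises to a double bond. The exchanged group stands directly on C4, an atom whose bonds change: in the alkene on a carbon of the double bond, in the epoxide on a ring carbon. It is attached through its oxygen in the trifluoromethoxy member and through the chlorine atom itself in the chloro member.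

Structures are not part of the comparison: reactants and products are those optimised at B3LYP-D3(BJ)/def2-SVP for both levels; one definition serves both members: right-hand side less left-hand side, taken between the separate, relaxed molecules of the two sides; reaction energies are ranked with their signs, the more negative being the lower, and not ranked at 1.0 kcal/mol or less apart; only the level changes; the reaction energies stay electronic and in the gas phase.

Taken at B3LYP/def2-SVP, the reaction energy is -53.5 kcal/mol in the trifluoromethoxy member's case and -51.6 kcal/mol in the chloro member's; the difference comes to 1.9 kcal/mol, and the lower value belongs to the trifluoromethoxy member.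

At B3LYP-D3(BJ)/def2-SVP the trifluoromethoxy member shows a reaction energy of -53.4 kcal/mol, the chloro member one of -51.5 kcal/mol: a difference of 1.9 kcal/mol, and the trifluoromethoxy member lies lower.

The difference, the chloro member's reaction energy less the trifluoromethoxy member's, is itself a reaction energy: that of a formal exchange, the chloro member's reaction run forwards and the trifluoromethoxy member's run backwards.

The shifts from B3LYP/def2-SVP to B3LYP-D3(BJ)/def2-SVP are +0.1 kcal/mol (the trifluoromethoxy member) and +0.1 kcal/mol (the chloro member); the difference is +1.9 kcal/mol both times: unchanged to the tenth.

The count for this class covers 570 pairs built from 412 reactions: 0.1 kcal/mol is the median size of a difference's change, 0.1 kcal/mol that of a reaction energy's shift; in eight pairs out of ten the change is 0.2 kcal/mol or less; 315 pairs can be ranked at B3LYP/def2-SVP, and at B3LYP-D3(BJ)/def2-SVP the ranking is unchanged in 309, reversed in none and lost, as too close, in 6; this pair was itself counted.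

Given a further pair from this class, the difference at B3LYP/def2-SVP serves as the estimate at B3LYP-D3(BJ)/def2-SVP, to within 0.2 kcal/mol eight times out of ten; in 309 of the 315 ranked pairs the lower member stays the same; single reaction energies are shifted no more than differences in this class: 0.1 kcal/mol against 0.1 kcal/mol in the median; whether either level is right in itself, these counts do not say.

In this pair the difference is the same to the tenth at both settings, within the rule's 0.2 kcal/mol; the trifluoromethoxy member stays the lower member, at B3LYP/def2-SVP and at B3LYP-D3(BJ)/def2-SVP.

How often such an estimate holds was counted on some computed cases of the class; for further cases it may hold less often.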